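Begin at the reactant end of the path, before any bond has started to change. Here is the whole step, with its reacting atoms labelled: `C[C@@H:2]1[CH:7]=[C:6](C2CC2)[O:9]1>>C/[CH:2]=[CH:7]/[C:6](C1CC1)=[O:9]`. As drawn, from left to right, this step is a four-electron ring opening of a 2H-oxete.

Let us read the left-hand side slowly. What makes up the ring of the reactant? Four atoms: C2, C7, C6 and O9. O9 is the one heteroatom, and it is joined to both C2 and C6. The ring's one double bond joins C7 to C6, so C2 is the one saturated ring atom.

What does each ring atom carry? C2 bears a methyl group and a hydrogen, and it is drawn as a stereocentre with a defined configuration. C7 bears a single hydrogen. C6 bears a cyclopropyl group, so you find that group directly on a carbon of the double bond, the same carbon that holds O9. O9 carries nothing beyond its two ring bonds.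

Now look at the right-hand side. What has the molecule become? An open chain, a ketone. O9 is now a carbonyl oxygen on C6, and C6 still bears its cyclopropyl group. On its other side, C6 is joined to C7, and C7 and C2 now form an alkene, drawn trans. C2 keeps its methyl group and its hydrogen, but it is no longer a stereocentre. The four-membered ring is gone, and the cyclopropyl group stands on the product just as it stood on the reactant.

Which bonds change? Go through them atom by atom. O9-C2 breaks, and it is the one bond that breaks. No new connection appears anywhere, since every pair of atoms bonded in the ketone was already bonded in the oxete. The other three changes are changes of order. O9-C6 rises to a double bond. C7-C2 rises to a double bond. C6-C7 drops to a single bond.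

So where on this path does the saddle point lie, and where does this step stand among its like?

How far a bond has come means the share that it has made of its change in Wiberg bond order between the path's two ends; energies are electronic, at B3LYP-D3(BJ)/def2-SVP, in the gas phase, counted from the minimum at the reactant end of the path. The barrier comes to 22.2 kcal/mol, the reaction energy to -29.0 kcal/mol. The saddle point has O9-C2 at 1.96 Å (bond order 0.52). 45%: so far the breaking bond has come at the saddle point; over 209 steps of the class, computed alike, the median is 48%, and the middle eight tenths run from 45% to 57%: this step lies at the lower edge of that span, within a point of its end. Of these steps the half with a reaction energy of -27.6 kcal/mol or under has its saddle points at a median of 48%, the other half at 50%: 2 points apart, the more downhill half the less far along, but step by step the tie is weak (a correlation of +0.23 between reaction energy and progress; under +0.50): in this class the two halves do not part clearly; this step is of the more downhill half. Its class beside two others computed alike, in the order of their median reaction energies; each gives that median and the median of how far the bonds have come at the saddle points: a 1,3-dipolar cycloaddition of an azomethine ylide to an alkene, 258 steps: -43.0 kcal/mol, 27%; this step's class, 209 steps: -27.6 kcal/mol, 48%; a [2+2] cycloreversion of a beta-lactone to a ketene and a carbonyl compound, 143 steps: +25.4 kcal/mol, 62%. In this step's class the bonds have come within 9 points of the class's median in eight of ten or more of the steps: so much to allow for on a next step of the class.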